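The question is how high the barrier of `c1coc([C:8](/[CH:6]=[CH:5]/CCC[CH:2]=[CH2:1])=[CH2:3])n1>>c1coc([C:8]2=[CH:6][C@@H:5]3CCC[C@H:2]3[CH2:1][CH2:3]2)n1` stands and what its transition state looks like.

On seeing the structures the forecaster thought that the chain from C3 through C8 and C6 to C5 would serve as the diene, and that the terminal alkene carbons C2 and C1 would serve as the dienophile. As drawn, from left to right, this step is an intramolecular Diels-Alder reaction.

As drawn, C5-C2 and C3-C1 are the two new bonds. C5 and C2 are linked by a three-carbon tether, so C5-C2 closes a five-membered ring and C3-C1 completes a six-membered ring. In that six-membered ring C6-C8 rises to a double bond, while C5-C6, C8-C3 and C2-C1 each drop to a single bond. The oxazolyl group stands on C8 throughout.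

The forecaster reasoned that the oxazolyl group would stabilise the diene and polarise it only a little. It expected no great help for the barrier from an alkene without an activating substituent. It judged that the trans ring fusion would add somewhat to the cost. For the geometry, the forecaster reasoned that the tether would pull C5 and C2 tightly together, and that the outer pair C3 and C1 would stay further apart. It pictured the bonds of the diene caught midway between their two forms, with the transition state central between reactant and product.

The calculation can now be taken item by item, beginning with the height of the climb. Energies are given in electronic energy at ωB97M-V/def2-TZVP//B3LYP-D3(BJ)/def2-SVP in the gas phase, unless something else is named, and a barrier is counted from the reactant at its lowest located minimum. The calculation gives a barrier in electronic energy above the reactant at its lowest located minimum at ωB97M-V/def2-TZVP//B3LYP-D3(BJ)/def2-SVP in the gas phase that comes to 24.5 kcal/mol. The blind forecast of 28.0 kcal/mol for the barrier in electronic energy above the reactant at its lowest located minimum at ωB97M-V/def2-TZVP//B3LYP-D3(BJ)/def2-SVP in the gas phase came out 3.5 kcal/mol too high. For the step as a whole there is a reaction energy in electronic energy between the separate, relaxed molecules of the two sides at ωB97M-V/def2-TZVP//B3LYP-D3(BJ)/def2-SVP in the gas phase that comes to -39.5 kcal/mol.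

Next comes the geometry of the saddle point. The optimised structure has C5-C2 measuring 2.29 Å at the transition state. The forecast of 2.15 Å for C5-C2 came out 0.14 Å too short, which counts as a hit. The other new bond appears with C3-C1 measuring 2.20 Å. The forecast of 2.35 Å for C3-C1 came out 0.15 Å too long, which counts as a hit. C3-C1 at the transition state, 2.20 Å, is shorter than C5-C2, 2.29 Å. The forecast that C3 and C1 would stay further apart than C5 and C2 therefore does not hold. The product end of the path has C5-C2 measuring 1.53 Å at the product end of the path and C3-C1 measuring 1.54 Å.

How far have the bonds come at the saddle point? Charges are IAO charges and bond orders are Wiberg bond orders in the IAO basis, at B3LYP-D3(BJ)/def2-SVP. The two new bonds appear as C5-C2 with a bond order of 0.30 at the transition state and C3-C1 with a bond order of 0.40. The carbon chain of the diene shows C6-C8 with a bond order of 1.29, C5-C6 with a bond order of 1.54 and C8-C3 with a bond order of 1.43. The alkene carbons stand at C2-C1 with a bond order of 1.52. In terms of progress, C5-C2 stands at 30% of its change in bond order, and C3-C1 stands at 40% of its change in bond order. The two forming bonds have made 35% of their change in bond order on average, with a synchronicity of 0.87 at the transition state. The path has a single stage. The blind forecast that the transition state would be central does not hold: the transition state is early.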